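`CC(C)C[C:3](/[CH:9]=[N:2]/C)=[N+:5]=[N-:4]`

Which bonds are made and broken at N2, N4, N5, C3 and C9 is read from the reaction as drawn: `CC(C)C[C:3](/[CH:9]=[N:2]/C)=[N+:5]=[N-:4]>>CC(C)C[c:3]1[cH:9][n:2](C)[n:4][n:5]1`. The step drawn here, read from left to right, is a ring closure of an alpha-diazoimine to a 1,2,3-triazole. On the reactant side stands an open chain. C3 is the diazo carbon: it is doubly bonded to N5, which carries the formal positive charge and is in turn doubly bonded to the terminal N4, which carries the formal negative charge. C3 also bears an isobutyl group through its methylene end and is singly bonded to C9. C9 bears one hydrogen and is doubly bonded to N2, the imine nitrogen, whose other substituent is a methyl group. On the product side stands a five-membered ring of C3, C9, N2, N4 and N5, in that sequence around the ring, with no formal charges. The one new bond is N2-N4, and it joins the imine nitrogen to the terminal nitrogen of the diazo group. The drawing shows no bond gone outright. N2-C9 and C3-N5 drop to single bonds, and C9-C3 rises to a double bond. N2 is now bonded to three atoms: C9, N4 and the methyl carbon. All energies are electronic energies in the gas phase; the geometries come from B3LYP-D3(BJ)/def2-SVP and stay the same at both levels; by reaction energy is meant the difference between the reactant and the product, each at its lowest located minimum. This step's reaction energy is -22.0 kcal/mol at B3LYP-D3(BJ)/def2-SVP and -27.8 kcal/mol at ωB97M-V/def2-TZVP: the reaction energy shifts by -5.8 kcal/mol. Within the class, over 92 counted steps, the same change of level shifts the reaction energy by -4.5 kcal/mol in the median, by -5.7 kcal/mol to -3.9 kcal/mol in eight of ten; this step is among those counted and lies under that span. With a further step of this class in hand, its reaction energy at B3LYP-D3(BJ)/def2-SVP less 4.5 kcal/mol stands for the one at ωB97M-V/def2-TZVP, usually to within 1.2 kcal/mol, that span's farthest reach from its median; what the margin covers is the shift's spread among the counted steps, not the error of either level. This step by the rule: -22.0 kcal/mol less 4.5 kcal/mol comes to -26.5 kcal/mol; at ωB97M-V/def2-TZVP the calculation gives -27.8 kcal/mol; the difference, 1.3 kcal/mol, is outside the margin.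

How often such an estimate holds was counted on some computed cases of the class; for further cases it may hold less often.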